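Which groups sit on the reacting atoms of `CC[C:6]#[N+:7][CH2-:9].CCC[C:5]#[N:4]>>CCC[C:5]1=[N:4][CH2:9][N:7]=[C:6]1CC`? C6 carries an ethyl group and C5 carries a propyl group, and each of these two groups is joined to its reacting carbon through a methylene carbon. C9 is a methylene end: it has two hydrogens and carries no carbon group. N4 and N7 carry no group of their own.

What is each molecule? The left partner is a chain of three reacting atoms, C9, N7 and C6, with the ethyl group at the C6 end. N7 is bound to C9 by a single bond and to C6 by a triple bond. As drawn, N7 has a formal positive charge and C9 a formal negative charge. The right partner is a neutral molecule in which C5 is triply bound to N4, with the propyl group on C5 and N4 at the end of the chain.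

As drawn, from left to right, this step is a 1,3-dipolar cycloaddition of a nitrile ylide to a nitrile.

Which bonds form? Two bonds form. C6-C5 forms between the carbon with the ethyl group and the carbon with the propyl group, and it is a new carbon-carbon bond. C9-N4 forms between the methylene end of the ylide and the end nitrogen of the nitrile.

Does any bond break? As drawn, none does. Every atom of the two partners stands in the product, and C9 still has its two hydrogens.

What becomes of the bonds already present? C5-N4 is drawn triple in the nitrile and double in the product. C9-N7 is drawn single on both sides. In the product, N7 is doubly bound to C6.

What does the product look like? It is a neutral molecule with a ring of five atoms: C5, N4, C9, N7 and C6, with C6 bound back to C5. The propyl group and the ethyl group stand on neighbouring ring carbons. C9 is the methylene carbon of the ring, and its neighbours are the two ring nitrogens, N4 and N7.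

Counted from the complex of the two partners, the energies are electronic, at B3LYP-D3(BJ)/def2-SVP in the gas phase; how far a bond has come is measured by the share made of its change in Wiberg bond order from end to end of the path. The barrier comes to 12.8 kcal/mol, the reaction energy to -54.4 kcal/mol. The saddle point has C6-C5 at 2.23 Å (bond order 0.29) and C9-N4 at 2.43 Å (bond order 0.21).

The 32 steps of its class, computed alike, have a median of 23% for how far the two forming bonds have come at the saddle point, and eight of ten lie between 18% and 24%; here it is 24% on the mean: this step lies at the upper edge of that span, within a point of its end. Cut in two at their median reaction energy, -57.0 kcal/mol, these steps part so: the more downhill half has its saddle points at a median of 22%, the other half at 24%: in this class the bonds have come less far at the saddle points of the more downhill steps; this step is of the less downhill half. Beside two other classes computed alike, from the most downhill on, each with its median reaction energy and the median of how far the bonds have come at its saddle points: this step's own class, 32 steps: -57.0 kcal/mol, 23%; 32 steps of the kind a cycloreversion of a primary ozonide to a carbonyl oxide and a carbonyl compound: -10.1 kcal/mol, 54%; 210 steps of the kind an electrocyclic ring opening of a cyclobutene: -9.5 kcal/mol, 45%. A next step of this step's class has 5 points to allow for around the class's median: eight of ten or more of its steps keep within that; less far the more downhill that next step is.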